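`C[Si](C)(C)C[C@@H:5]1[CH2:3][C:7](=O)[CH2:2]1`

A trimethylsilylmethyl group on C5 and a carbonyl oxygen on C7 are the groups that the drawing places on the reacting atoms of `C[Si](C)(C)C[C@@H:5]1[CH2:3][C:7](=O)[CH2:2]1>>C[Si](C)(C)C[CH:5]=[CH2:2].O=[C:7]=[CH2:3]`. As drawn, from left to right, this step is a [2+2] cycloreversion of a cyclobutanone to a ketene and an alkene. The reactant `C[Si](C)(C)C[CH:5]1[CH2:3][C:7](=O)[CH2:2]1` has a four-membered carbon ring that runs C5, C3, C7, C2 and back to C5. C2 and C3 are methylene carbons, each joined to both C5 and C7, and C5 also holds one hydrogen. Silicon stands one carbon away from C5 and is bonded to no ring atom. Two bonds break, C3-C5 and C2-C7, and these two share no atom. C3-C7 rises to a double bond in the ketene `[CH2:3]=[C:7]=O`, where C7 carries two double bonds, one to oxygen and one to C3, and no hydrogen. C5-C2 rises to a double bond in the other product, allyltrimethylsilane, `[CH2:2]=[CH:5]C[Si](C)(C)C`. There C2 is the terminal methylene end of the alkene, and C5 is its substituted end. No structure was relaxed in a solvent model: each such model acts on the gas-phase geometries as they are; each barrier stands above the reactant at its lowest located minimum; barriers are told in electronic energy, at B3LYP-D3(BJ)/def2-SVP. This step has a barrier of 38.4 kcal/mol in a conductor-like polarizable continuum model of acetonitrile and one of 39.4 kcal/mol in the SMD (solvation model based on density) continuum model of acetonitrile, and the shift is +1.0 kcal/mol. With 53 steps of this class counted, eight of ten shifts lie from +0.8 kcal/mol to +1.4 kcal/mol, around a median of +1.1 kcal/mol; this step belongs to those counted and lies within that span. If a further step of this class is in question, add 1.1 kcal/mol to the value in the conductor-like model of acetonitrile, and the result estimates that step's barrier in the SMD model of acetonitrile, the margin being 0.3 kcal/mol, the span's greatest distance from the median; what the margin covers is the shift's spread among the counted steps, not a model's error. Worked through for this step, 38.4 kcal/mol plus 1.1 kcal/mol equals 39.5 kcal/mol; computed in the SMD model of acetonitrile, the barrier is 39.4 kcal/mol; the gap, 0.1 kcal/mol, lies inside the margin; with nothing added the gap would be 1.0 kcal/mol.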